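`O=[N+]([O-])c1ccc(-[c:9]2[n:3][n:8][n:7](-c3ccccc3)[n:5]2)cc1`

Two aryl groups sit next to the reacting bonds in this step, a para-nitrophenyl group on C9 and a phenyl group on N7, as the drawn reaction `O=[N+]([O-])c1ccc(-[c:9]2[n:3][n:8][n:7](-c3ccccc3)[n:5]2)cc1>>O=[N+]([O-])c1ccc([C:9]#[N+:5][N-:7]c2ccccc2)cc1.[N:3]#[N:8]` displays. The step drawn here, read from left to right, is a loss of dinitrogen from a 2-substituted tetrazole to a nitrile imine. The reactant is built on a five-membered ring of one carbon and four nitrogen atoms, and that ring carries no formal charge. Taken in order, the ring runs from C9 to N3, N8, N7 and N5, and N5 closes back onto C9. The nitro group stands para to C9 on its benzene ring. N3, N8 and N5 bear no substituent, and N5 lies between C9 and N7. The right side holds two separate molecules. One is dinitrogen, made of N3 and N8, with a triple bond drawn between them. The other is the nitrile imine, an open chain of C9, N5 and N7 with an aryl group at each end. In that chain a triple bond is drawn between C9 and N5, N5 bears a formal positive charge, and N7 bears a formal negative charge. Two bonds break, C9-N3 and N7-N8, and each of them has one end in the dinitrogen unit. No bond on the product side joins two atoms that are unbonded in the reactant. The two levels differ in how the energy is computed, not in the structures: the geometries are those of B3LYP-D3(BJ)/def2-SVP; all energies are electronic energies in the gas phase; by reaction energy is meant the difference between the separate, relaxed molecules of the two sides. From B3LYP/def2-SVP to B3LYP-D3(BJ)/def2-SVP this step's reaction energy goes from 17.2 kcal/mol to 21.5 kcal/mol: the reaction energy shifts by +4.3 kcal/mol. Over 274 counted steps of this class, the median shift is +3.6 kcal/mol and eight of ten fall between +2.9 kcal/mol and +4.3 kcal/mol; this step, one of those counted, lies at the upper end of that span. On a further step of the class, add 3.6 kcal/mol to its reaction energy at B3LYP/def2-SVP to estimate the one at B3LYP-D3(BJ)/def2-SVP, with a margin of 0.7 kcal/mol, as far as that span reaches from the median; the margin tells how well the one level can stand in for the other in this class, not how accurate either is. On this step: 17.2 kcal/mol plus 3.6 kcal/mol gives 20.8 kcal/mol, against 21.5 kcal/mol at B3LYP-D3(BJ)/def2-SVP, a gap of 0.7 kcal/mol, inside the margin.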